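`C[CH:9]([OH:6])[CH:7]=[CH2:2]`

Student: What does it do to the barrier of this hydroxyl shift if the methyl group on C9 is exchanged for a second hydroxy group?

Tutor: Let us read the drawings before any number. The methyl member is `C[CH:9]([OH:6])[CH:7]=[CH2:2]>>C/[CH:9]=[CH:7]/[CH2:2][OH:6]`, and the hydroxy member is `O[CH:9]([OH:6])[CH:7]=[CH2:2]>>O/[CH:9]=[CH:7]/[CH2:2][OH:6]`. In each reactant, O6 is bonded to C9, C9 is bonded to C7, and C7 carries a double bond to the methylene carbon C2. In each product, O6 is bonded to C2. Between the two drawings C2-O6 forms and C9-O6 breaks, while C7-C2 drops to a single bond and C9-C7 rises to a double bond. The reacting atoms O6, C9, C7 and C2 form a ring of four atoms at the transition state. The group that varies stands on C9 itself, an atom that gives up a bond, and nothing else in the molecule is altered.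

From the structures alone, the forecaster reasoned that the departing oxygen would keep its electrons largely to itself. It reasoned that the carbon framework should then take on positive character, most of all at C9. The barrier was expected to respond mainly to how well the group on C9 could steady that charge. The forecaster thought a methyl group would offer only a mild push. A hydroxy group, it reasoned, could donate a lone pair directly into C9, and that donation should outweigh its inductive pull. The forecaster expected the product side to matter less. It therefore expected the hydroxy member to have the lower barrier, by a clear margin.

A word on conventions comes next: what follows is electronic energy at B3LYP-D3/TZVP in the gas phase wherever nothing else is named, with each barrier counted from the reactant as the data set optimised it on its own. The energies are the RGD1 data set's own, at B3LYP-D3/TZVP; the set assigned each saddle point to its reaction with a trained classifier and reports no path followed from any of them at a DFT level; bond orders and charges are ours, at B3LYP-D3(BJ)/def2-SVP on the data set's geometries. On which member it is: the blind forecast that the hydroxy member would have the lower barrier holds: the barrier in electronic energy at B3LYP-D3/TZVP in the gas phase (above the reactant as the data set optimised it on its own) for the hydroxy member, 56.3 kcal/mol, is lower than that for the methyl member, 61.9 kcal/mol. As for the size of the gap, the blind forecast of 6.0 kcal/mol for the gap by which the hydroxy member would lie below the other, both barriers taken in electronic energy at B3LYP-D3/TZVP in the gas phase (above the reactant as the data set optimised it on its own), came out 0.4 kcal/mol too large, which counts as a hit. Set side by side, the barrier in electronic energy at B3LYP-D3/TZVP in the gas phase (above the reactant as the data set optimised it on its own) of the hydroxy member lies 5.6 kcal/mol below that of the methyl member.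

Now the two saddle points, one picture each; the bond orders are of Wiberg's kind, in the IAO basis, at B3LYP-D3(BJ)/def2-SVP on the data set's geometries. The varied group stands on C9. The bond to ask about at once is C9-O6. For this bond, C9-O6 has made 61% of its change in bond order at the transition state of the methyl member, and C9-O6 has made 66% of its change in bond order at the transition state of the hydroxy member. Next, each member's two oxygen bonds against each other: at the transition state of the methyl member, C2-O6 is less advanced than C9-O6, and at the transition state of the hydroxy member, C9-O6 is further along than C2-O6. On how evenly the four bonds change, the synchronicity at the transition state of the methyl member, 0.82, is larger than that at the transition state of the hydroxy member, 0.75. For the rest, the two members are about the same in the mean share of their change in bond order that the two forming and breaking bonds have made and the share of its change in bond order that C2-O6 has made, all at the transition state, and the transition state is central in both members. What remains is the product side: the reaction energy in electronic energy at B3LYP-D3/TZVP in the gas phase (between the molecules of the two sides, each as the data set optimised it on its own) for the hydroxy member, 2.6 kcal/mol, is higher than that for the methyl member, 0.6 kcal/mol.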